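Student: What is the barrier when these two molecules meet, and what margin do I keep for a further step like it?

Tutor: Start with the drawing, `C[CH:2]=[O:8].C=[C:4]=[N:5]C>>C=[C:4]1[O:8][CH:2](C)[N:5]1C`, and with the groups on its reacting atoms: a methyl group on C2, a methyl group on N5 and a methylene end on C4. A class here gathers steps in which the same bonds change; in this step a carbon-nitrogen bond forms, a carbon-oxygen bond forms, a carbon-nitrogen double bond becomes a single bond and a carbon-oxygen double bond becomes a single bond; its fellow members are steps that start from two molecules, from a public data set, recomputed here. In the steps of one class the same bonds change and the same ones share an atom; the members have at most 9 non-hydrogen atoms.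

C2 is the carbon of an aldehyde: it also bears a hydrogen, and its double bond runs to O8, an oxygen with no other neighbour. The other molecule is a ketenimine, with C4 in the middle of two adjacent double bonds, one to the methylene carbon and one to N5. Two bonds form between the molecules. In N5-C2 the nitrogen of the ketenimine joins the aldehyde carbon, and in C4-O8 the central carbon joins the aldehyde oxygen. C2-O8 drops to a single bond, and N5-C4 drops to a single bond. At the saddle point C2, O8, C4 and N5 form a ring of four atoms. New in the product is a ring closed by the two new bonds: C2 now bears O8, N5, its methyl group and its hydrogen; C4 bears O8, N5 and a double bond to the methylene carbon outside the ring; N5 bears C2, C4 and its methyl group.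

In this class two molecules meet at the saddle point; its barriers here are measured from the separated molecules, at B3LYP-D3(BJ)/def2-SVP, gas phase, on that level's own geometries and harmonic frequencies. At absolute zero the vibrations still hold energy, the zero-point energy; its change up to the saddle point corrects the electronic barrier. This step's barrier: 33.2 kcal/mol in electronic energy, 34.9 kcal/mol with zero-point energy; the correction is +1.7 kcal/mol. Among 46 steps of this class the correction runs from +0.9 kcal/mol to +2.3 kcal/mol in four cases of five, with +1.6 kcal/mol as its median; the step told here lies inside that range. Adding 1.6 kcal/mol to the electronic barrier of each of these steps gave the one with zero-point energy to within 0.7 kcal/mol in at least four cases in five: the margin to keep. 33.2 kcal/mol plus 1.6 kcal/mol makes 34.8 kcal/mol; computed: 34.9 kcal/mol; the gap, 0.1 kcal/mol, lies inside the margin.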